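Look first at what sits around the reacting atoms in `C[C@@H](C#N)[C@H:3]([OH:8])[CH3:9]`. C3 carries four things: a hydrogen, the hydroxyl oxygen O8 with its hydrogen H8, the methyl carbon C9, and a branched carbon that bears a methyl group and a cyano group. The products are `[CH4:9]` and `C[C@@H](C#N)[CH:3]=[O:8]`. What has to happen to get there? C9-C3 breaks, O8-H8 breaks, and C9-H8 forms, while C3-O8 rises to a double bond. There is a single molecule and nothing beside it, so the four atoms C3, O8, H8 and C9 must do all of this among themselves, and at the transition state the reacting atoms form a ring of four.

What would you say about this step from the structures alone? A forecaster who saw only the structures reasoned as follows. The forecaster argued that the hydrogen has to move within a small ring with no acid, base or second molecule to help. It reasoned that the cyano group is too remote from the reacting atoms to matter. The forecaster judged the methyl carbon to be a poor leaving fragment, unable to spread out any charge, and it expected a very costly step for that reason. The forecaster thought that the bond from C9 to C3 would have to be largely broken before C9 could take up the hydrogen, so that the transition state should come late. Within the hydrogen transfer, the bond to oxygen was expected to loosen ahead of the completion of the bond to carbon. Even so, the forecaster expected one smooth passage over a single saddle.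

Now walk the path with me, from the alcohol end to the methane end. Two conventions are needed for that. For the energies, energies are given in electronic energy at B3LYP-D3(BJ)/def2-SVP in the gas phase, unless something else is named, and a barrier is counted from the minimum at the reactant end of the path. For the bonding, the bond orders are of Wiberg's kind, in the IAO basis and the charges are IAO charges.

Where do the four ring atoms stand near the start of the stretch? Keep your eye on H8 and on the two distances from C9: 6% into the stretch of the path in which the bonds change, the electronic energy at B3LYP-D3(BJ)/def2-SVP in the gas phase stands at 42.3 kcal/mol above the minimum at the reactant end of the path; C9-H8 is 1.91 Å long (bond order 0.02), O8-H8 is 0.98 Å long (0.78), C9-C3 is 1.89 Å long (0.91).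

Where along this stretch is the top? In the calculation, the transition state lies at 36% of the stretch of the path in which the bonds change. How high is it? The path's own summit amounts to an 86.7 kcal/mol barrier in electronic energy above the minimum at the reactant end of the path at B3LYP-D3(BJ)/def2-SVP in the gas phase. A single-point energy on the same geometries yields an 88.5 kcal/mol barrier in electronic energy above the minimum at the reactant end of the path at ωB97M-V/def2-TZVP//B3LYP-D3(BJ)/def2-SVP in the gas phase. On the height, the blind forecast of 88.0 kcal/mol for the barrier in electronic energy above the minimum at the reactant end of the path at B3LYP-D3(BJ)/def2-SVP in the gas phase came out 1.3 kcal/mol too high, which counts as a hit. Regarding the position of the saddle, the blind forecast that the transition state would be late does not hold: judged by how far the bond changes have come, the transition state is central.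

How do the three bonds compare at the saddle point itself? Two statements can be made: at the transition state, C9-H8 is less advanced than O8-H8, and at the transition state, C9-C3 is further along than C9-H8. As to the sequence along the whole path, the blind forecast that O8-H8 would change before C9-H8 along the path has the numbers leaning for it: they put O8-H8 ahead at the transition state, though not by enough on every measure for a firm call.

Now go on to the product end and look at the same three distances again, with H8 now to be sought next to C9: 96% into the stretch of the path in which the bonds change, the electronic energy at B3LYP-D3(BJ)/def2-SVP in the gas phase stands at 39.8 kcal/mol above the minimum at the reactant end of the path; C9-H8 is 1.06 Å long (bond order 0.87), O8-H8 is 1.83 Å long (0.01), C9-C3 is 2.29 Å long (0.05).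

One question is left, the shape of the profile. The blind forecast that the path would run in one stage holds: the path has a single stage.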